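`C[B:5](C)[CH2:3]/[CH:1]=[CH:4]\c1ccc(C#N)cc1`

Two methyl groups sit on the boron atom B5 and a para-cyanophenyl ring sits on C4 in the reaction as drawn, `C[B:5](C)[CH2:3]/[CH:1]=[CH:4]\c1ccc(C#N)cc1>>C[B:5](C)[C@@H:4](c1ccc(C#N)cc1)[CH:1]=[CH2:3]`. As drawn, from left to right, this step is a 1,3-borotropic shift of an allylboron compound. The reactant `C[B:5](C)[CH2:3]/[CH:1]=[CH:4]\c1ccc(C#N)cc1` is a neutral molecule built around a three-carbon allyl unit, C3, C1 and C4. Its boron atom B5 is three-coordinate, bonded to the two methyl carbons and to the methylene carbon C3. C3 carries two hydrogens and is joined by a single bond to C1. C1 carries one hydrogen and is joined by a double bond to C4. C4 carries one hydrogen and the aryl ring, whose cyano group stands para to that attachment. Across the double bond, C3 and the aryl ring are drawn cis. The reactant has no stereocentre as drawn. Boron stands at one end of the allyl unit, and the benzylic carbon C4 forms the other end. Between the two sides, B5-C4 forms and B5-C3 breaks. C3-C1 rises to a double bond and C1-C4 drops to a single bond. In the product `[CH2:3]=[CH:1][C@@H:4]([B:5](C)C)c1ccc(C#N)cc1`, C4 bears boron, hydrogen, the aryl ring and C1, and it is a stereocentre as drawn, while C3 is a terminal methylene carbon. B5 keeps its two methyl groups and stays three-coordinate, with no formal charge on either side. The aryl ring and its cyano group are drawn unchanged, and no ring forms or opens. Barriers from the reactant at its lowest located minimum, in electronic energy, in the gas phase, on geometries optimised at B3LYP-D3(BJ)/def2-SVP. From B3LYP-D3(BJ)/def2-SVP to ωB97M-V/def2-TZVP this step's barrier goes from 16.7 kcal/mol to 13.8 kcal/mol: by -2.9 kcal/mol. In its class, 47 steps computed alike, the same change comes to -1.5 kcal/mol in the median and to between -2.9 kcal/mol and -0.9 kcal/mol in eight of ten: this step lies at the lower edge of that span. For a next step of this class computed alike: add the class's median to the barrier at B3LYP-D3(BJ)/def2-SVP and allow for 1.4 kcal/mol: so near the sum came to the barrier at ωB97M-V/def2-TZVP in eight of ten or more of these steps. Tried on this step: 15.2 kcal/mol expected, 13.8 kcal/mol found at ωB97M-V/def2-TZVP: off by 1.4 kcal/mol, inside the allowance.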